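Which bonds have to be made and broken in `CCC[C:4]#[N+:9][S-:6].C[Se][CH:7]=[CH2:3]>>CCC[C:4]1=[N:9][S:6][C@H:7]([Se]C)[CH2:3]1`? As drawn, from left to right, this step is a 1,3-dipolar cycloaddition of a nitrile sulfide to an alkene. Two bonds form, C4-C3 and S6-C7, and none breaks outright; two others change their order, C4-N9 and C3-C7.

Take the left-hand molecule. What is it? A propyl group stands on C4, and C4 is drawn with a triple bond to N9. N9 carries a formal plus charge and is joined to S6, the terminal atom, which carries a formal minus charge. The molecule is neutral overall, and the atoms that react are the two ends of the chain C4, N9, S6.

And the partner? It is a vinyl unit with a methylselanyl group on it. C7 bears that selenium substituent and one hydrogen, C3 is the methylene end with two hydrogens, and a double bond joins the two carbons.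

Which end meets which? As drawn, C4 bonds to the methylene end C3, and S6 bonds to C7, the carbon that bears selenium. What happens to the multiple bonds in the drawing? C4-N9 is a triple bond on the left and a double bond on the right, and C3-C7 drops to a single bond.

What is new in the product? A five-membered ring of C4, N9, S6, C7 and C3, with no formal charges left. C4 keeps the propyl group, and C7 now bears S6, the methylselanyl group and one hydrogen, drawn with a defined configuration.

Gas phase, electronic energies, barriers from the separated molecules; the geometries come from B3LYP-D3(BJ)/def2-SVP. The barrier of this step: 11.7 kcal/mol at B3LYP/def2-SVP; 2.4 kcal/mol at B3LYP-D3(BJ)/def2-SVP; the move, -9.3 kcal/mol. Among the 453 steps of its class computed alike the median move is -9.6 kcal/mol; between -11.5 kcal/mol and -7.5 kcal/mol lie eight of ten: this step lies inside that span. What to allow for on a next step of this class computed alike: 2.1 kcal/mol around the barrier at B3LYP/def2-SVP with the class's median added, as in eight of ten or more of these steps. For this step the sum is 2.1 kcal/mol and the barrier at B3LYP-D3(BJ)/def2-SVP 2.4 kcal/mol: 0.3 kcal/mol apart, within the allowance.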